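In `CCO[C:4](C)=[O:9]` the carbonyl carbon C4 bears a methyl group and an ethoxy group, and O9 is its carbonyl oxygen. In `C[C:4](=[O:9])C(C)(C)NN` the same carbon bears the same methyl group and a 2-hydrazinylpropan-2-yl group, a carbon that carries two methyl groups and a hydrazinyl group. The one change sits directly on C4, an atom that gains a bond in the reaction: the ethoxy member attaches an oxygen there and the other member attaches a carbon. Both carbonyl compounds take up molecular hydrogen, and the step for the ethoxy member is `CCO[C:4](C)=[O:9].[H][H]>>CCO[CH:4](C)[OH:9]`. In each member C4-Ha forms, O9-Hb forms, Hb-Ha breaks and C4-O9 drops to a single bond, and the reacting atoms form a ring of four atoms at the transition state.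

The forecaster reasoned that the barrier would go with the electrophilicity of C4 and with the double-bond character to be given up. The forecaster thought that the ethoxy oxygen would donate into the carbonyl and lower that electrophilicity. It argued that this donation would have to be sacrificed at the transition state. The forecaster judged that the ketone carbon of the other member would have no such donor and would be the more electrophilic. The forecaster expected the 2-hydrazinylpropan-2-yl member to have the lower barrier by a clear gap.

Energies are given in electronic energy at ωB97M-V/def2-TZVP//B3LYP-D3(BJ)/def2-SVP in the gas phase, unless something else is named, and a barrier is counted from the complex of the two partners. The blind forecast that the 2-hydrazinylpropan-2-yl member would have the lower barrier holds: the barrier in electronic energy above the complex of the two partners at ωB97M-V/def2-TZVP//B3LYP-D3(BJ)/def2-SVP in the gas phase for the ethoxy member, 70.5 kcal/mol, is higher than that for the 2-hydrazinylpropan-2-yl member, 67.2 kcal/mol. On the size of the gap between the members, the blind forecast of 6.0 kcal/mol for the gap by which the 2-hydrazinylpropan-2-yl member would lie below the other, both barriers taken in electronic energy above the complex of the two partners at ωB97M-V/def2-TZVP//B3LYP-D3(BJ)/def2-SVP in the gas phase, came out 2.7 kcal/mol too large. In the calculation, the barrier in electronic energy above the complex of the two partners at ωB97M-V/def2-TZVP//B3LYP-D3(BJ)/def2-SVP in the gas phase of the 2-hydrazinylpropan-2-yl member lies 3.3 kcal/mol below that of the ethoxy member.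

The two transition states are the next matter. By bond order is meant the Wiberg bond order in the IAO basis, by charge the IAO charge, at B3LYP-D3(BJ)/def2-SVP. The mean share of their change in bond order that the three forming and breaking bonds have made at the transition state of the ethoxy member, 46%, and that at the transition state of the 2-hydrazinylpropan-2-yl member, 44%, are about the same. The transition state is central in both members.

The question then goes to C4-Ha, the bond that forms at the carbon bearing the group. Here Hb-Ha is further along than C4-Ha at the transition state of the ethoxy member, and at the transition state of the 2-hydrazinylpropan-2-yl member, Hb-Ha is further along than C4-Ha. Then comes O9-Hb, the bond that forms at the oxygen. For this bond, at the transition state of the ethoxy member, Hb-Ha is further along than O9-Hb, and Hb-Ha is further along than O9-Hb at the transition state of the 2-hydrazinylpropan-2-yl member.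

The charges on the reacting atoms begin at the carbon that carries the group: the charge on C4 at the transition state of the 2-hydrazinylpropan-2-yl member, 0.33 e, is more negative than that at the transition state of the ethoxy member, 0.54 e. On Ha, the hydrogen that goes to C4, the charge on Ha at the transition state of the 2-hydrazinylpropan-2-yl member, -0.09 e, is more positive than that at the transition state of the ethoxy member, -0.25 e. At the oxygen end, the charge on O9 at the transition state of the ethoxy member, -0.62 e, is more positive than that at the transition state of the 2-hydrazinylpropan-2-yl member, -0.65 e.

How evenly the bonds change is a separate question: the synchronicity at the transition state of the 2-hydrazinylpropan-2-yl member, 0.69, is smaller than that at the transition state of the ethoxy member, 0.76. At the end of the step, the reaction energy in electronic energy between the minima at the two ends of the path at ωB97M-V/def2-TZVP//B3LYP-D3(BJ)/def2-SVP in the gas phase for the ethoxy member, -5.0 kcal/mol, is higher than that for the 2-hydrazinylpropan-2-yl member, -18.5 kcal/mol.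

There remains Hb, the hydrogen that goes to O9: the charge on Hb at the transition state of the ethoxy member, 0.30 e, is more negative than that at the transition state of the 2-hydrazinylpropan-2-yl member, 0.34 e. Does the charge on Hb go along with the barrier in this pair?

In this pair the lower barrier in electronic energy above the complex of the two partners at ωB97M-V/def2-TZVP//B3LYP-D3(BJ)/def2-SVP in the gas phase goes with the more positive charge on Hb at the transition state.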